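In the diene `C[C:5]([CH:7]=[CH2:9])=[CH2:1]` the methyl group sits on C5, and C5 also carries the terminal methylene C1. The other terminal methylene, C9, hangs on C7, which bears a single hydrogen and no substituent. In the alkyne `N#C[C:8]#[CH:6]` the cyano group sits on C8, while C6 at the other end of the triple bond bears hydrogen. Both molecules are unsymmetrical, so the two ends of the diene can meet the two alkyne carbons in two ways. Each way closes a six-membered ring.

On the meta path, `C[C:5]([CH:7]=[CH2:9])=[CH2:1].N#C[C:8]#[CH:6]>>C[C:5]1=[CH:7][CH2:9][CH:6]=[C:8](C#N)[CH2:1]1`, C9-C6 and C1-C8 form, and the product is `CC1=CCC=C(C#N)C1`. On the para path, `C[C:5]([CH:7]=[CH2:9])=[CH2:1].N#C[C:8]#[CH:6]>>C[C:5]1=[CH:7][CH2:9][C:8](C#N)=[CH:6][CH2:1]1`, C9-C8 and C1-C6 form, and the product is `C[C:5]1=[CH:7][CH2:9][C:8](C#N)=[CH:6][CH2:1]1`. In the meta product one ring carbon, C1, lies between C5 and C8; in the para product C5 and C8 stand opposite each other across the ring. On both paths C7-C5 rises to a double bond, C9-C7 and C5-C1 drop to single bonds, and C6-C8 drops to a double bond. At each transition state the reacting atoms form a ring of six atoms.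

From the structures one would expect the methyl group on C5 to act as a weak donor and to enrich C1 above C9. The forecaster reasoned that the cyano group would leave C6 as the poorest and most reactive alkyne carbon. It reasoned that the first bond to develop should join the richest diene end to the poorest alkyne end. The para path would then pair C1 with C6, and the lagging bond would be C9-C8. On the meta path both forming bonds should be mismatched in polarity, and the cyano group on C8 would come closer to the methyl group on C5 at a small penalty. The forecaster expected that the para path would have the lower barrier.

The setting, unless another is named: electronic energy, ωB97M-V/def2-TZVP//B3LYP-D3(BJ)/def2-SVP, the gas phase, with a barrier measured from the separated molecules. The blind forecast that the para path would have the lower barrier does not hold: the barrier in electronic energy above the separated molecules at ωB97M-V/def2-TZVP//B3LYP-D3(BJ)/def2-SVP in the gas phase on the para path, 19.9 kcal/mol, and that on the meta path, 20.0 kcal/mol, are about the same.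

How the two saddle points are built comes next. Bond orders are Wiberg bond orders in the IAO basis, at B3LYP-D3(BJ)/def2-SVP. On the meta side the optimised structure has C9-C6 at 2.13 Å and C1-C8 at 2.51 Å at the meta transition state. Measured by bond order, C9-C6 stands at 35% of its change in bond order, and C1-C8 stands at 20% of its change in bond order. The para path arrives at a saddle point with C9-C8 at 2.56 Å and C1-C6 at 2.10 Å at the para transition state. Here the bond orders give a second pair of figures: C9-C8 stands at 18% of its change in bond order, and C1-C6 stands at 38% of its change in bond order.

Set side by side, the barrier in electronic energy above the separated molecules at ωB97M-V/def2-TZVP//B3LYP-D3(BJ)/def2-SVP in the gas phase of the meta path and that of the para path lie 0.1 kcal/mol apart, which counts as about the same. The para path and the meta path lie too close to name a winner.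

As for the place of the saddle points along the reaction, the transition state is early in both paths. Bond by bond, C1-C6 is further along than C9-C8 at the para transition state, and C9-C6 is further along than C1-C8 at the meta transition state. The two products come next: the reaction energy in electronic energy between the separate, relaxed molecules of the two sides at ωB97M-V/def2-TZVP//B3LYP-D3(BJ)/def2-SVP in the gas phase on the para path, -68.9 kcal/mol, and that on the meta path, -69.0 kcal/mol, are about the same. The same two saddle points also serve for a second pair of barriers: the barrier in electronic energy above the separated molecules at B3LYP-D3(BJ)/def2-SVP in the gas phase on the para path, 13.3 kcal/mol, and that on the meta path, 13.8 kcal/mol, are about the same.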